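`C[C:3]([CH:9]=[CH2:1])=[CH2:8].CC(C)C(=O)[CH:7]=[CH2:2]`

Let us begin at the board with what stays put in both reactions: the partner `[CH2:2]=[CH:7]C(=O)C(C)C`, with its C7-C2 double bond, and the chain of four carbons C1, C9, C3 and C8 that it meets. Here is the methyl case as drawn, labels on the reacting atoms: `C[C:3]([CH:9]=[CH2:1])=[CH2:8].CC(C)C(=O)[CH:7]=[CH2:2]>>CC(C)C(=O)[C@H:7]1[CH2:1][CH:9]=[C:3](C)[CH2:8][CH2:2]1`. Two bonds form, C1-C7 and C8-C2. C1-C9, C3-C8 and C7-C2 drop to single bonds, and C9-C3 rises to a double bond. The product carries a ring of six atoms.

One thing changes, and that is the group on C3. The methyl member has a methyl group there, and the chloro member starts from `[CH2:1]=[CH:9][C:3](=[CH2:8])Cl`, with a chloro group in its place. C3 itself forms neither new bond. It is bonded directly to C8, an atom that gains one, and C1 stands at the other end of the chain, two bonds away from C3.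

So we have some questions to put. How far does the barrier move with this one swap? Does C8-C2, the new bond next to the substituted carbon, stand differently from C1-C7 at the transition state? And where does each reaction end?

Before any energy goes on the board, here the level is ωB97M-V/def2-TZVP//B3LYP-D3(BJ)/def2-SVP in the gas phase, energies are told in electronic energy and a barrier is measured from the separated molecules, save where something else is named. Now the barrier: going from the methyl member to the chloro member lowers the barrier in electronic energy above the separated molecules at ωB97M-V/def2-TZVP//B3LYP-D3(BJ)/def2-SVP in the gas phase by 1.3 kcal/mol, from 16.6 kcal/mol to 15.3 kcal/mol.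

Let us look at the two transition states. In each member the calculation has the reacting atoms in a ring of six atoms, exo, with the ketone's carbonyl group s-cis to the C7-C2 double bond. For the bonds themselves, the bond orders are of Wiberg's kind, in the IAO basis and the charges are IAO charges, at B3LYP-D3(BJ)/def2-SVP.

We take C8-C2 now, the bond whose C8 end is attached to C3, and hold it against C1-C7. Which of the two new bonds has come further in each member? At the transition state of the methyl member, C1-C7 is less advanced than C8-C2, and at the transition state of the chloro member, C1-C7 is less advanced than C8-C2.

Next we put the two members side by side, bond by bond and atom by atom: the two members are about the same in the share of its change in bond order that C1-C7 has made, the share of its change in bond order that C8-C2 has made, the charge on C1, the charge on C8, the charge on C7 and the charge on C2, all at the transition state. As for the place of the saddle point on the path, the transition state is early in both members.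

Then we go to the far end of the path, to the products. The reaction energy in electronic energy between the separate, relaxed molecules of the two sides at ωB97M-V/def2-TZVP//B3LYP-D3(BJ)/def2-SVP in the gas phase for the chloro member, -48.3 kcal/mol, is lower than that for the methyl member, -47.0 kcal/mol.

Beside the barrier comparison we started from, we write up another pair: the barrier in electronic energy above the separated molecules at B3LYP-D3(BJ)/def2-SVP in the gas phase for the methyl member, 9.4 kcal/mol, and that for the chloro member, 8.5 kcal/mol, are about the same.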